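The question is what the drawing of `CC[C:3]1=[CH:5][CH:9]=[CH:7]C1.C[N:2]=[O:6]>>CC[C@@:3]12C[C@@H:7]([CH:9]=[CH:5]1)[N:2](C)[O:6]2` shows at its reacting atoms, and which bonds are new or gone on the product side.

The step drawn here, read from left to right, is a hetero-Diels-Alder reaction of a diene with a heterodienophile.

The diene `CC[C:3]1=[CH:5][CH:9]=[CH:7]C1` is an ethyl-substituted cyclopentadiene, its five-membered ring closed by one methylene group. The ethyl group stands on C3, one end of the diene, and C7, the other end, bears a hydrogen. The two drawn double bonds of the diene are C5-C3 and C7-C9, joined by the single bond C9-C5. The heterodienophile `C[N:2]=[O:6]` is nitrosomethane, with a methyl group on N2 and a double bond N2-O6. The product `CC[C@:3]12[CH:5]=[CH:9][C@H:7](C1)[N:2](C)[O:6]2` is a single bicyclic molecule with seven ring atoms, in which the methylene group bridges C3 and C7.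

Two bonds form. C7-N2 joins the nitrogen to the hydrogen-bearing end of the diene, and C3-O6 joins the oxygen to the ethyl-bearing end. These two new bonds close a six-membered ring of C3, C5, C9, C7, N2 and O6. No bond is gone outright. C5-C3 drops to a single bond, C7-C9 drops to a single bond, and N2-O6 drops to a single bond, while C9-C5 rises to a double bond. C3 and C7 are stereocentres in the product as drawn.

The class is one in which two molecules become one; each reaction energy is the difference between the separate, relaxed molecules of the two sides: what the product side has, less what the reactant side has; energies, geometries and harmonic frequencies alike come from B3LYP-D3(BJ)/def2-SVP, gas phase; free energies are for ideal gases at 298.15 K, each species at 1 atm. For this step the calculation gives a reaction energy of -20.1 kcal/mol in electronic energy and of -1.2 kcal/mol in free energy: its correction is +18.9 kcal/mol. The entropy term alone comes to +15.5 kcal/mol: the product is one molecule where two moved and turned freely, and that motion is now vibration; the rest of the correction, +3.4 kcal/mol, is zero-point energy and thermal enthalpy. For the 22,021 computed steps of whatever class in which two molecules become one, the largest with 28 non-hydrogen atoms, the median of the corrections is +18.1 kcal/mol and four in five fall between +16.1 kcal/mol and +19.7 kcal/mol; so a step of no known class is estimated by its electronic reaction energy plus 18.1 kcal/mol, with 2.0 kcal/mol as the margin. The margin is too narrow for some kinds of joining, though, whose correction is only about 15 kcal/mol. +18.7 kcal/mol is the median correction of 648 counted steps of this one class; four in five of them lie from +17.1 kcal/mol to +19.4 kcal/mol; this step lies inside that range. For a further step of the class: add 18.7 kcal/mol to its electronic reaction energy to obtain the one in free energy; margin 1.6 kcal/mol (how far that range reaches from its median); what the margin covers is the correction's spread, not the error of a reaction energy. For this step the coarser estimate is -2.0 kcal/mol, the computed value -1.2 kcal/mol: 0.8 kcal/mol away, inside the coarser rule's margin of 2.0 kcal/mol. The class's rule, worked likewise: -20.1 kcal/mol plus 18.7 kcal/mol gives -1.4 kcal/mol, 0.2 kcal/mol from the computed -1.2 kcal/mol, inside the class's margin of 1.6 kcal/mol; of the two the class's rule lands nearer.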